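Let us put two members side by side on the board: the trifluoromethyl member, `Br[C:7]([CH:5]=[CH2:3])=[CH2:6].O=C/[CH:8]=[CH:1]/C(F)(F)F>>O=C[C@H:8]1[CH2:3][CH:5]=[C:7](Br)[CH2:6][C@@H:1]1C(F)(F)F`, and the methoxy member, `Br[C:7]([CH:5]=[CH2:3])=[CH2:6].CO/[CH:1]=[CH:8]/C=O>>CO[C@H:1]1[CH2:6][C:7](Br)=[CH:5][CH2:3][C@@H:8]1C=O`. Both take the diene `[CH2:3]=[CH:5][C:7](=[CH2:6])Br`, with bromine on C7, and they differ in the partner, `O=C/C=C/C(F)(F)F` in the one and `CO/C=C/C=O` in the other. The ethyl member, `Br[C:7]([CH:5]=[CH2:3])=[CH2:6].CC/[CH:1]=[CH:8]/C=O>>CC[C@H:1]1[CH2:6][C:7](Br)=[CH:5][CH2:3][C@@H:8]1C=O`, and the chloro member, `Br[C:7]([CH:5]=[CH2:3])=[CH2:6].O=C/[CH:8]=[CH:1]/Cl>>O=C[C@H:8]1[CH2:3][CH:5]=[C:7](Br)[CH2:6][C@@H:1]1Cl`, join them on the board.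

What do all four share? C3-C8 and C6-C1 form, and the reacting atoms make a ring of six atoms at the transition state. C3-C5, C7-C6 and C8-C1 each drop to a single bond, and C5-C7 rises to a double bond. The product as drawn has one six-membered ring, with bromine on C7 and the ring double bond between C5 and C7. C1 and C8 stand next to each other in that ring, one bearing the group that varies and the other the aldehyde group.

The variation therefore sits directly on a reacting atom, C1. We can group the members by the atom bound there: the ethyl and trifluoromethyl members put a carbon on C1, the methoxy member an oxygen, and the chloro member a chlorine.

How high is the climb in each member? Barriers are counted from the separated molecules; unless something else is named they are given in electronic energy, in the gas phase, at ωB97M-V/def2-TZVP//B3LYP-D3(BJ)/def2-SVP. The members are compared by their endo transition states, and the exo ones are left out. The four members span a range of 9.0 kcal/mol between the lowest and the highest value of the barrier in electronic energy above the separated molecules at ωB97M-V/def2-TZVP//B3LYP-D3(BJ)/def2-SVP in the gas phase in the series. Member by member, in rising order of the barrier in electronic energy above the separated molecules at ωB97M-V/def2-TZVP//B3LYP-D3(BJ)/def2-SVP in the gas phase: the trifluoromethyl member, 14.4 kcal/mol; the chloro member, 18.4 kcal/mol, and the ethyl member, 19.2 kcal/mol, about the same; the methoxy member, 23.4 kcal/mol.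

We turn to the whole step, from the separate molecules to the product: in rising order of the reaction energy in electronic energy between the separate, relaxed molecules of the two sides at ωB97M-V/def2-TZVP//B3LYP-D3(BJ)/def2-SVP in the gas phase: the trifluoromethyl member, -50.7 kcal/mol; the chloro member, -47.1 kcal/mol; the ethyl member, -44.0 kcal/mol; the methoxy member, -39.6 kcal/mol. Does the reaction energy go along with the barrier here?

Among the four members, in every pair that differs in both, the lower barrier in electronic energy above the separated molecules at ωB97M-V/def2-TZVP//B3LYP-D3(BJ)/def2-SVP in the gas phase goes with the lower reaction energy between the separate, relaxed molecules of the two sides.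

Now the transition state itself. For what we read off it, the bond orders are of Wiberg's kind, in the IAO basis and the charges are IAO charges, at B3LYP-D3(BJ)/def2-SVP. Where on the path does this structure stand? The transition state is early in all four members.

How far have the new bonds come? The two forming bonds have made 35% of their change in bond order on average at the transition state of the ethyl member, and the two forming bonds have made 37% of their change in bond order on average at the transition state of the methoxy member. For the other two, the two forming bonds have made 34% of their change in bond order on average at the transition state of the chloro member, and the two forming bonds have made 32% of their change in bond order on average at the transition state of the trifluoromethyl member. How evenly do the two new bonds share that change? In rising order of the synchronicity at the transition state: the ethyl member, 0.69, and the chloro member, 0.70, and the trifluoromethyl member, 0.70, about the same; the methoxy member, 0.83. Which of the two has come further? At the transition state of the ethyl member, C6-C1 is further along than C3-C8, and at the transition state of the trifluoromethyl member, C6-C1 is further along than C3-C8. In the third case, at the transition state of the chloro member, C3-C8 is less advanced than C6-C1.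

We come back to the new bond that touches the varied position, and we start at its diene end: in rising order of the charge on C6 at the transition state: the methoxy member, -0.30 e; the chloro member, -0.26 e, and the ethyl member, -0.26 e, and the trifluoromethyl member, -0.26 e, about the same. Then we cross to the atom that carries the group itself. The optimised structures have C1 with a charge of -0.08 e at the transition state of the ethyl member and C1 with a charge of 0.10 e at the transition state of the methoxy member. Beside them stand C1 with a charge of -0.10 e at the transition state of the chloro member and C1 with a charge of -0.16 e at the transition state of the trifluoromethyl member. Does the charge on C1 go along with the barrier?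

Among the four members, in every pair that differs in both, the lower barrier in electronic energy above the separated molecules at ωB97M-V/def2-TZVP//B3LYP-D3(BJ)/def2-SVP in the gas phase goes with the more negative charge on C1 at the transition state.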